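`Fc1ccc([N:5]=[N+:9]=[N-:3])cc1.N#CC[CH:2]=[CH2:4]>>N#CC[C@H:2]1[N:3]=[N:9][N:5](c2ccc(F)cc2)[CH2:4]1`

`COC[N:5]=[N+:9]=[N-:3].N#CC[CH:2]=[CH2:4]>>COC[N:5]1[N:9]=[N:3][C@H:2](CC#N)[CH2:4]1`

The two reactions shown share their class: either one, taken from left to right as drawn, is a 1,3-dipolar cycloaddition of an azide to an alkene.

The single change from the 4-fluorophenyl member to the methoxymethyl member is the group on N5. In the 4-fluorophenyl member, N5 is bonded to a carbon of a benzene ring, and the fluorine stands on the ring carbon opposite that one. In the methoxymethyl member, N5 is bonded to a methylene carbon, and that carbon carries the oxygen of a methoxy group.

The left-hand side of each reaction has two molecules. One is an organic azide, the chain N5, N9, N3, with a plus charge on N9 and a minus charge on N3. The other is an alkene with a double bond between C2 and C4, where C4 is a methylene end and C2 carries a cyanomethyl group. The right-hand side has one neutral molecule, built on a five-membered ring of C2, N3, N9, N5 and C4.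

The bond changes are the same in both members. The right-hand side has two new bonds, N5-C4 and N3-C2. No link between two atoms is gone, but C4-C2 drops to a single bond and N5-N9 drops to a single bond. The changed group sits directly on N5 on both sides, so it stands on an atom whose bonds change: a chain end of the azide on the left, a ring atom on the right.

Lower means more negative or less positive, and a lower member is named only where the two differ by more than 1.0 kcal/mol; the same structures, those optimised at B3LYP-D3(BJ)/def2-SVP, are used at both levels; right-hand side less left-hand side, taken between the separate, relaxed molecules of the two sides: that is either member's reaction energy; the reaction energies compared are electronic ones, for the gas phase.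

The reaction energies at M06-2X/def2-TZVP are -28.2 kcal/mol (the 4-fluorophenyl member) and -28.9 kcal/mol (the methoxymethyl member); neither is named as the lower, since 0.7 kcal/mol is too close to call.

The 4-fluorophenyl member's reaction energy at ωB97M-V/def2-TZVP amounts to -31.0 kcal/mol, the methoxymethyl member's to -32.1 kcal/mol; the two differ by 1.1 kcal/mol, with the methoxymethyl member the lower.

Subtracting the 4-fluorophenyl member's reaction energy from the methoxymethyl member's gives the energy of a formal exchange: the methoxymethyl member's reaction forwards, the 4-fluorophenyl member's backwards.

As the level changes, the 4-fluorophenyl member's reaction energy shifts by -2.8 kcal/mol, the methoxymethyl member's by -3.2 kcal/mol; the difference between the two changes by 0.4 kcal/mol, from -0.7 kcal/mol to -1.1 kcal/mol.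

Within the class (837 counted pairs from 758 reactions), the median sizes are 3.3 kcal/mol for the shift of a reaction energy and 0.2 kcal/mol for the change of a difference; in eight pairs out of ten the change stays at 0.4 kcal/mol or less; of 538 pairs with a lower member at M06-2X/def2-TZVP, that member is still the lower at ωB97M-V/def2-TZVP in 514, the other one in none, and the call is too close in 24; this pair was itself counted for the class.

On a further pair from this class, estimate the difference at ωB97M-V/def2-TZVP by the one at M06-2X/def2-TZVP; eight times out of ten the two lie within 0.4 kcal/mol; in 514 of the 538 ranked pairs the lower member stays the same; single reaction energies are shifted at least twice as much, 3.3 kcal/mol against 0.2 kcal/mol in the median; the counts compare one setting with the other and give no verdict on either level.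

Held against that rule, this pair's difference changes by 0.4 kcal/mol, within the rule's 0.4 kcal/mol; no ranking can be given at M06-2X/def2-TZVP; at ωB97M-V/def2-TZVP the methoxymethyl member is the lower.

How often such an estimate holds was counted on some computed cases of the class; for further cases it may hold less often.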